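`C/[CH:3]=[N+:9](/C)[O-:8].FC[C:2]#[CH:5]>>C[C@@H:3]1[N:9](C)[O:8][C:2](CF)=[CH:5]1`

`C/[CH:3]=[N+:9](/C)[O-:8].c1cc(C[C:2]#[CH:5])co1>>C[C@H:3]1[N:9](C)[O:8][C:2](Cc2ccoc2)=[CH:5]1`

Each of the two reactions drawn here, read from left to right, is a 1,3-dipolar cycloaddition of a nitrone to an alkyne.

In the fluoro member and the 3-furyl member alike, one reactant is the same nitrone: C3 carries a methyl group and one hydrogen and is double-bonded to N9, and N9 carries another methyl group and O8, with a formal positive charge on N9 and a formal negative charge on O8. The other reactant in each is a terminal alkyne, with hydrogen on C5 and a methylene carbon on C2. In both reactions two new bonds form, C3-C5 and O8-C2. No bond is lost outright: C3-N9 drops to a single bond, and C5-C2 drops from a triple to a double bond. The one changed group stands on the methylene carbon: in the fluoro member it is a fluorine atom, in the 3-furyl member a five-membered ring of four carbons and one oxygen. The methylene carbon is the neighbour of C2, an atom that takes on a new bond, and the changed group is attached to this neighbour, one atom removed from C2. Each product is a neutral dihydroisoxazole, a five-membered ring running C3, N9, O8, C2, C5, with a double bond between C2 and C5, methyl groups on C3 and N9, and the methylene carbon with its group on C2.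

The barriers are told at B3LYP-D3(BJ)/def2-SVP, in the gas phase, all of them; both members' barriers are counted from the separated molecules; no lower barrier is named where the two lie within 1.0 kcal/mol; each structure is optimised at B3LYP-D3(BJ)/def2-SVP, and the harmonic frequencies are computed on it at the same level; a zero-point-corrected energy holds the electronic energy and the zero-point energy of the harmonic vibrations. For the fluoro member the barrier in electronic energy is 5.8 kcal/mol, for the 3-furyl member it is 7.5 kcal/mol; between the two lies a gap of 1.7 kcal/mol, the fluoro member being the lower. The fluoro member's barrier stands at 7.2 kcal/mol and the 3-furyl member's at 8.9 kcal/mol in the zero-point-corrected energy, a gap of 1.7 kcal/mol with the fluoro member as the lower. With the change of the kind of energy the fluoro member's barrier moves by +1.4 kcal/mol and the 3-furyl member's by +1.4 kcal/mol; the gap, the 3-furyl member's barrier less the fluoro member's, stays at +1.7 kcal/mol: no move, to the tenth. With 266 pairs of 274 reactions of this class counted, the median size of a barrier's move is 1.2 kcal/mol, that of a gap's move 0.1 kcal/mol; 0.3 kcal/mol or less holds for eight of ten gaps; counted over the 183 pairs whose gap is called in electronic energy: the same order in the zero-point-corrected energy in 178, the other order in none, too close to call in 5; this pair is one of those counted. For a further pair of this class, the estimate of the gap in the zero-point-corrected energy is the gap in electronic energy, to within 0.3 kcal/mol in eight cases of ten; a single barrier is another matter: its median move, 1.2 kcal/mol, is at least twice the gap's, 0.1 kcal/mol; these numbers are on the change of the kind of energy alone, not on how true the harmonic treatment is. Here the gap moves by 0.0 kcal/mol and so lies within the 0.3 kcal/mol that eight of ten keep; the pair's order holds: the fluoro member has the lower barrier in electronic energy and in the zero-point-corrected energy.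

How often such an estimate holds was counted on some computed cases of the class; for further cases it may hold less often.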